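I start at the reactant end of the path, and I start with what is drawn. The reaction is `CC(=O)[C:4](C)=[N+:2]=[N-:8].FC(F)[C:3]#[CH:5]>>CC(=O)[C@:4]1(C)[N:2]=[N:8][C:3](C(F)F)=[CH:5]1`.

On the left I have two molecules. I take the diazo compound `CC(=O)[C:4](C)=[N+:2]=[N-:8]`. Its carbon C4 carries a methyl group and an acetyl group. C4 is double bonded to N2, and N2 is double bonded to N8. N2 carries the positive charge and N8 the negative charge. Next comes the alkyne `[CH:5]#[C:3]C(F)F`. C3 and C5 share a triple bond. C3 carries the difluoromethyl group, and C5 carries a hydrogen.

On the right I have one molecule, `CC(=O)[C@@:4]1(C)[CH:5]=[C:3](C(F)F)[N:8]=[N:2]1`. I walk round its ring: C4, N2, N8, C3, C5, and back to C4. That makes a ring of five atoms. So two bonds form: C4-C5 and N8-C3. C4-N2 drops to a single bond. In the ring, C3 and C5 share a double bond, and so do N2 and N8. The ring carries no formal charge. C4 now holds four single bonds: to the methyl group, to the acetyl group, to N2 and to C5.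

The step drawn here, read from left to right, is a 1,3-dipolar cycloaddition of a diazo compound to an alkyne.

I need my terms for the path. Energies are given in electronic energy at B3LYP-D3(BJ)/def2-SVP in the gas phase, unless something else is named, and a barrier is counted from the complex of the two partners. The bond orders are of Wiberg's kind, in the IAO basis. Along the path the bonds change in one stage.

My eyes go to C4 and C5, and to N8 and C3. In the calculation, once 4% of the stretch of the path in which the bonds change lies behind, the electronic energy at B3LYP-D3(BJ)/def2-SVP in the gas phase has come to 10.2 kcal/mol above the complex of the two partners; C4-C5 measures 2.53 Å (bond order 0.07), N8-C3 measures 2.57 Å (0.06).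

Where does the transition state lie? The transition state lies at 33% of the stretch of the path in which the bonds change.

How high does it stand? The climb comes to a barrier of 17.0 kcal/mol in electronic energy above the complex of the two partners at B3LYP-D3(BJ)/def2-SVP in the gas phase. Beside it stands a barrier of 17.7 kcal/mol in electronic energy above the complex of the two partners at ωB97M-V/def2-TZVP//B3LYP-D3(BJ)/def2-SVP in the gas phase.

How far have the two forming bonds come at that saddle point? The two forming bonds have made 27% of their change in bond order at the transition state, on average: by that measure (under 40% early, over 60% late) it is early; where it lies on the way, in per cent of the stretch, is another measure.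

I stay with C4 and C5, and with N8 and C3. Along the computed path, once 76% of the stretch of the path in which the bonds change lies behind, the electronic energy at B3LYP-D3(BJ)/def2-SVP in the gas phase has come to 12.2 kcal/mol below the complex of the two partners; C4-C5 measures 1.67 Å (bond order 0.88), N8-C3 measures 1.84 Å (0.78). The path goes on beyond the point at 76% of that stretch: the energy there is still 30.6 kcal/mol above the minimum at the product end of the path. The calculation gives a reaction energy in electronic energy between the minima at the two ends of the path at B3LYP-D3(BJ)/def2-SVP in the gas phase that comes to -42.8 kcal/mol.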